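`CC1(C#N)CC[C:6](=[O+:5][O-:2])[CH2:9]C1`

Student: What does this step do to the ring compound, and what does it cost?

Tutor: Where does H9 stand when the step reaches its transition state? Begin with the drawing: `CC1(C#N)CC[C:6](=[O+:5][O-:2])[CH2:9]C1>>C[C@@]1(C#N)CC[C:6]([O:5][OH:2])=[CH:9]C1`.

As drawn, from left to right, this step is a 1,4-shift of a hydrogen from the syn alkyl group of a carbonyl oxide to its end oxygen.

Read the left side slowly. The six-membered ring holds C6, which is double-bonded to O5. O5 carries a formal positive charge and is joined to O2, which carries a formal negative charge. C9 is the ring carbon next to C6, and it holds H9. The ring carbon across from C6 bears a methyl group and a cyano group.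

Now compare the right side. H9-C9 breaks and H9-O2 forms. C9-C6 rises to a double bond, and C6-O5 drops to a single bond.

That leaves several open questions. How long are the two bonds at H9 at the saddle point? Has one of them come further than the other? How high is the climb, and where does the step end?

Take the lengths. The reactant has an H9-C9 distance of 1.10 Å at the reactant end of the path. In the calculation, the moving hydrogen sits with H9-O2 at 1.37 Å and H9-C9 at 1.34 Å at the transition state. The path closes with an H9-O2 distance of 0.97 Å at the product end of the path.

How far has each bond come? By bond order is meant the Wiberg bond order in the IAO basis, by charge the IAO charge, at B3LYP-D3(BJ)/def2-SVP. H9-O2 has made 41% of its change in bond order at the transition state, and H9-C9 has made 44% of its change in bond order. H9-C9 and H9-O2 are about equally far along at the transition state. This is a central transition state, and the path has a single stage.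

What about the two bonds between the heavy atoms? The optimised saddle point has C9-C6 with a bond order of 1.30 at the transition state and C6-O5 with a bond order of 1.33.

What charge does the moving hydrogen carry? The calculation has 0.18 e on H9 at the reactant end of the path beside 0.24 e on H9 at the transition state. Its destination, O2, has -0.45 e on O2 at the reactant end of the path beside -0.40 e on O2 at the transition state.

Only now do energies enter. Unless something else is named, an energy here is a free energy (low modes after Grimme, 1 atm) at ωB97M-V/def2-TZVP on geometries from B3LYP-D3(BJ)/def2-SVP in the gas phase and a barrier is counted from the reactant at its lowest located minimum. The climb comes out as a barrier of 12.4 kcal/mol above the reactant at its lowest located minimum, in free energy (low modes after Grimme, 1 atm) at ωB97M-V/def2-TZVP//B3LYP-D3(BJ)/def2-SVP in the gas phase. The step ends with a -22.4 kcal/mol reaction energy between the reactant and the product, each at its lowest located minimum, in free energy (low modes after Grimme, 1 atm) at ωB97M-V/def2-TZVP//B3LYP-D3(BJ)/def2-SVP in the gas phase.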